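Two bonds are at stake in `c1c(C2OCCO2)[c:5]([O:4][CH2:2][CH:11]=[CH2:6])[cH:1][cH:7][cH:10]1>>C1=C(C2OCCO2)[C:5](=[O:4])[C@H:1]([CH2:6][CH:11]=[CH2:2])[CH:7]=[CH:10]1`: C1-C6 has to form and O4-C2 has to break. Read the left side with me. C5 is a ring carbon that carries O4, and O4 carries the allyl chain C2, C11, C6. C1 is the neighbour of C5 that bears a hydrogen, and the carbon on the other side of C5 bears the five-membered ring with two oxygens. What else changes in the drawing? C5-O4 rises to a double bond. C2-C11 rises to a double bond. C11-C6 drops to a single bond. In the old aromatic ring, C1-C5 drops to a single bond, C1-C7 drops to a single bond, and C7-C10 rises to a double bond.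

The step drawn here, read from left to right, is a Claisen-type [3,3]-sigmatropic rearrangement of an allyl vinyl or allyl aryl ether, sulfide or amine.

Where was the geometry found? The saddle point and the minima on both sides were optimised at B3LYP-D3(BJ)/def2-SVP, and every other level you meet here is a single point on those geometries. At the saddle point, six of the labelled atoms form a ring, in a boat shape, and a bond that changes lies outside it. So what are the open questions? How high is the barrier at the geometry's own level, and what do the other levels give for this same saddle point?

The level is B3LYP-D3(BJ)/def2-SVP in the gas phase, the energies are given in electronic energy and a barrier is counted from the reactant at its lowest located minimum, unless something else is named. For this step, the calculation gives a barrier of 34.8 kcal/mol at B3LYP-D3(BJ)/def2-SVP in the gas phase, in electronic energy, above the reactant at its lowest located minimum. Stay on those geometries and you get a barrier of 32.9 kcal/mol at B3LYP-D3(BJ)/def2-TZVP//B3LYP-D3(BJ)/def2-SVP in the gas phase, in electronic energy, above the reactant at its lowest located minimum. The third level brings a barrier of 37.1 kcal/mol at PBE0-D3(BJ)/def2-TZVP//B3LYP-D3(BJ)/def2-SVP in the gas phase, in electronic energy, above the reactant at its lowest located minimum.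

And the product end of the step? The geometry's own level yields a 9.0 kcal/mol reaction energy at B3LYP-D3(BJ)/def2-SVP in the gas phase, in electronic energy, between the reactant and the product, each at its lowest located minimum. The second level gives you an 8.1 kcal/mol reaction energy at B3LYP-D3(BJ)/def2-TZVP//B3LYP-D3(BJ)/def2-SVP in the gas phase, in electronic energy, between the reactant and the product, each at its lowest located minimum. From the third comes an 8.3 kcal/mol reaction energy at PBE0-D3(BJ)/def2-TZVP//B3LYP-D3(BJ)/def2-SVP in the gas phase, in electronic energy, between the reactant and the product, each at its lowest located minimum.

Now set the barriers against the geometry's own level, in the same order. Going from B3LYP-D3(BJ)/def2-SVP to B3LYP-D3(BJ)/def2-TZVP//B3LYP-D3(BJ)/def2-SVP, in electronic energy in the gas phase, lowers the barrier, counted from the reactant at its lowest located minimum, by 1.9 kcal/mol. As for the third level, going from B3LYP-D3(BJ)/def2-SVP to PBE0-D3(BJ)/def2-TZVP//B3LYP-D3(BJ)/def2-SVP, in electronic energy in the gas phase, raises the barrier, counted from the reactant at its lowest located minimum, by 2.3 kcal/mol.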